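`C[C:10](C)(C)[CH:1](/[N:3]=[CH:5]\[NH2:4])[OH:7]`

A: C1 carries a hydroxyl group, O7, and a tert-butyl group bound through its central carbon, C10. Next to C1 sits N3, which is doubly bonded to C5, and C5 bears the amino group N4 with its hydrogen H4. The reaction as drawn is `C[C:10](C)(C)[CH:1](/[N:3]=[CH:5]\[NH2:4])[OH:7]>>C[CH:10](C)C.[H]/[N:4]=[CH:5]/[N:3]=[CH:1]\[OH:7]`.

B: Which bonds change?

A: C10-H4 forms, N4-H4 breaks and C10-C1 breaks. N4-C5 rises to a double bond, C5-N3 drops to a single bond and C1-N3 rises to a double bond. At the transition state, six of the seven named atoms form a ring, and a bond that changes only in its computed order, C1-O7, lies outside it.

B: What would one expect from these structures alone?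

A: The forecaster thought the cleavage of C10-C1 would be the hardest motion. It reasoned that the barrier would come from cleaving a strong carbon-carbon bond while the hydrogen would travel between a nitrogen and a tertiary carbon. The transition state should therefore come late, with the hydrogen largely committed. The forecaster reasoned that N4-H4 should lengthen before C10-H4 would form, since C10 would be a good hydrogen acceptor only as C10-C1 weakened. The forecaster concluded that the path would run in two stages: the hydrogen would leave N4, and then C10-H4 would form along with the final scission of C10-C1.

B: Take the path, then. What are the terms for the energies and the bonds?

A: Unless something else is named, an energy here is an electronic energy at B3LYP-D3(BJ)/def2-SVP in the gas phase, and a barrier is counted from the minimum at the reactant end of the path. By bond order is meant the Wiberg bond order in the IAO basis.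

B: Where do C10-H4, N4-H4 and C10-C1 stand on the way up?

A: 24% into the stretch of the path in which the bonds change, the electronic energy at B3LYP-D3(BJ)/def2-SVP in the gas phase stands at 46.8 kcal/mol above the minimum at the reactant end of the path; C10-H4 is 2.00 Å long (bond order 0.03), N4-H4 is 1.03 Å long (0.84), C10-C1 is 2.10 Å long (0.69).

B: Where does the transition state lie?

A: The transition state lies at 67% of the stretch of the path in which the bonds change. The climb comes out as a 62.2 kcal/mol barrier in electronic energy above the minimum at the reactant end of the path at B3LYP-D3(BJ)/def2-SVP in the gas phase. Beside it stands a 69.2 kcal/mol barrier in electronic energy above the minimum at the reactant end of the path at ωB97M-V/def2-TZVP//B3LYP-D3(BJ)/def2-SVP in the gas phase. The blind forecast of 42.0 kcal/mol for the barrier in electronic energy above the minimum at the reactant end of the path at B3LYP-D3(BJ)/def2-SVP in the gas phase was 20.2 kcal/mol too low. On position, the blind forecast that the transition state would be late does not hold: judged by how far the bond changes have come, the transition state is central.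

B: How far along are the three bonds at that point?

A: At the transition state, N4-H4 and C10-H4 are about equally far along. At the transition state, C10-C1 is further along than C10-H4. C10-C1 is further along than N4-H4 at the transition state.

B: Where is each of them half changed?

A: C10-C1 is half changed at 57% of the stretch of the path in which the bonds change; N4-H4 is half changed at 71% of that stretch; C10-H4 is half changed at 72% of that stretch.

B: Do the bonds change together or one after the other?

A: The blind forecast that N4-H4 would change before C10-H4 along the path stays open: the calculation does not settle it. The forecast that the path would run in two stages does not hold: the path runs in one stage.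

B: And what do C10-H4, N4-H4 and C10-C1 look like past the saddle?

A: 98% into the stretch of the path in which the bonds change, the electronic energy at B3LYP-D3(BJ)/def2-SVP in the gas phase stands at 31.9 kcal/mol above the minimum at the reactant end of the path; C10-H4 is 1.08 Å long (bond order 0.85), N4-H4 is 1.88 Å long (0.05), C10-C1 is 2.64 Å long (0.02). The point at 98% of that stretch is not the path's end: its energy stands 27.9 kcal/mol above the minimum at the product end of the path. The calculation finds a 4.0 kcal/mol reaction energy in electronic energy between the minima at the two ends of the path at B3LYP-D3(BJ)/def2-SVP in the gas phase.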